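I begin with what the forecaster could see. It had the structures, the bonds that change, the level and the medium. It had no number from the calculation, neither a length nor an energy. The step as drawn: `Oc1ccc(-c2sc3cc(O)ccc3c2[CH:5]=[O:2])cc1.C/[CH:8]=[CH:6]/[N:4]1CCC[C@H]1[C:10](=O)[OH:11]>>C[C@@H:8]([C@@H:5](c1c(-c2ccc(O)cc2)sc2cc(O)ccc12)[OH:2])/[CH:6]=[N+:4]1/CCC[C@H]1[C:10](=O)[O-:11]`

Read left to right, the step is an addition of a proline enamine to an aldehyde.

I read the drawing for myself. In the substrate, C5 is the aldehyde carbon and O2 its oxygen. In the propanal proline enamine, C6 and C8 share a double bond, and C6 sits on the ring nitrogen N4. The proline ring has five atoms. The acid group on that ring carries H11 on O11. In the product, C5 and C8 are bonded and the former H11 sits on O2. N4 bears a positive charge, and the acid group has lost H11 and bears a negative charge. So two bonds form and one breaks: C5-C8 and O2-H11 form, H11-O11 breaks. C6-C8 drops to a single bond, N4-C6 rises to a double bond, and O2-C5 drops to a single bond. I commit to that reading.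

Now the forecast. The forecaster pictured a compact cyclic arrangement. It reasoned that the acid would hand H11 to O2 as C8 attacks C5. It argued that separated charge would be very costly without that transfer. It expected H11-O11 to be clearly stretched at the saddle point, with H11 close to the centre but somewhat nearer O11.

Then the carbon side. The forecaster reasoned that the ring on C5 would make the aldehyde less electrophilic than a simple aliphatic one. It expected a somewhat later transition state for that reason, with C5-C8 fairly short.

Then the height. The forecaster reasoned that the contact between acid and carbonyl would offset much of the intrinsic cost. It expected a further cost in free energy from bringing two molecules together and locking the arrangement. The weaker aldehyde should add a little more.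

That is the forecast. I turn to the calculation.

A neural network potential, OrbMol v2, supplied both geometries and energies.

Gas-phase free energy (298 K, 1 atm, low modes after Grimme) is meant, and barriers count from the separated molecules, where nothing else is named.

I take the height first. The step has a 19.9 kcal/mol barrier. The blind forecast of 20.0 kcal/mol for the barrier came out 0.1 kcal/mol too high. Only one starting conformer was followed.

C5-C8 comes next. In the computed geometry I find C5-C8 at 1.57 Å at the product end of the path, against C5-C8 at 1.89 Å at the transition state. The forecast of 1.95 Å for C5-C8 came out 0.06 Å too long.

How far have the bonds changed? The Wiberg bond orders come from GFN2-xTB. I read C5-C8 with a bond order of 0.49 at the transition state, paired with C6-C8 with a bond order of 1.32. On the nitrogen side the saddle point has N4-C6 with a bond order of 1.45. At the carbonyl I note O2-C5 with a bond order of 1.35. The acid group gives O11-C10 with a bond order of 1.24.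

The proton remains. Around it I read O2-H11 with a bond order of 0.19 and H11-O11 with a bond order of 0.64. The geometry of the receiving side shows O2-H11 at 1.00 Å at the product end of the path and O2-H11 at 1.45 Å at the transition state.

That leaves H11-O11. Its geometry gives H11-O11 at 0.98 Å at the reactant end of the path and H11-O11 at 1.06 Å at the transition state. The forecast of 1.20 Å for H11-O11 came out 0.14 Å too long. The potential learned to reproduce ωB97M-V/def2-TZVPD energies and forces. The energy of the saddle point was lowered by three tenths of a kcal/mol, a correction fitted to DFT on steps of this kind.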